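In `[N-:9]=[N+:6]=[O:4].O=C1N(C2CC2)C(=O)[CH:5]=[CH:7]1>>O=C1N(C2CC2)C(=O)[C@H:5]2[N:9]=[N:6][O:4][C@@H:7]12`, the bonds to be made are O4-C7 and N9-C5. The bonds O4-N6 and C7-C5 each drop to a single bond. The step drawn here, read from left to right, is a 1,3-dipolar cycloaddition of nitrous oxide to an alkene.

What does nitrous oxide bring to the step? It is an open chain of three atoms, with N9 at one end, N6 in the middle and O4 at the other end. N9 carries the formal negative charge, N6 carries the formal positive charge, and O4 carries none. As drawn, double bonds join N9 to N6 and N6 to O4. The two ends of the chain, N9 and O4, are the atoms that take up new bonds to carbon.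

What does the alkene bring? It is a ring of five atoms: C5, C7, two carbonyl carbons and one nitrogen. The double bond of the alkene is C7-C5, and C5 and C7 each bear one hydrogen and one carbonyl carbon. Both carbonyl carbons stand on the ring nitrogen, and that nitrogen bears a cyclopropyl group.

Which end of the chain meets which carbon? O4 meets C7 and N9 meets C5. C5 and C7 bear the same groups as drawn, so the labels alone tell the two carbons apart.

What is new in the product, `O=C1[C@H:5]2[N:9]=[N:6][O:4][C@H:7]2C(=O)N1C1CC1`? A new ring runs through C5, N9, N6, O4 and C7 and shares the C7-C5 bond with the ring of the alkene. C5 now bears N9, and C7 now bears O4, beside the hydrogen and carbonyl carbon that each already had. O4 stands between N6 and C7 on two single bonds, and the formal charges on N9 and N6 are gone.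

Gas phase, electronic energies, barriers from the separated molecules; the geometries come from B3LYP-D3(BJ)/def2-SVP. This step's barrier reads 24.3 kcal/mol at B3LYP-D3(BJ)/def2-SVP and 29.2 kcal/mol at ωB97M-V/def2-TZVP, a move by +4.9 kcal/mol. Among the 75 steps of its class computed alike the median move is +4.9 kcal/mol; between +3.8 kcal/mol and +5.8 kcal/mol lie eight of ten: this step lies inside that span. A next step of this class computed alike: its barrier at B3LYP-D3(BJ)/def2-SVP plus the class's median, give or take 1.1 kcal/mol, is what to expect at ωB97M-V/def2-TZVP: it held in eight of ten or more of these steps. For this step too the sum came within the allowance: 29.2 kcal/mol, 0.0 kcal/mol from its barrier at ωB97M-V/def2-TZVP; taken as it is, the barrier at B3LYP-D3(BJ)/def2-SVP misses that at ωB97M-V/def2-TZVP by 4.9 kcal/mol; this step is one of the 75 steps counted.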